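The forecaster thought of a fragile, high-energy dipole and an ordinary alkene on seeing these two structures: `O=C(c1cccc([C:5]#[N+:9][S-:2])c1)C(F)(F)F.C[CH:4]=[CH2:8]>>C[C@@H:4]1[C:5](c2cccc(C(=O)C(F)(F)F)c2)=[N:9][S:2][CH2:8]1`. The step drawn here, read from left to right, is a 1,3-dipolar cycloaddition of a nitrile sulfide to an alkene. Partner A is `O=C(c1cccc([C:5]#[N+:9][S-:2])c1)C(F)(F)F`, which bears S2, C5 and N9, and partner B is `[CH2:8]=[CH:4]C`, which bears C4 and C8.

Start with what you can read off the drawing. In partner A, C5 is attached to the aryl ring, N9 lies between C5 and S2, and a trifluoroacetyl group stands meta on the same ring. Partner B is a three-carbon alkene with a methyl group on C4 and a terminal methylene at C8. What has to happen to the bonds? Two bonds form, C5-C4 and S2-C8, while C4-C8 drops to a single bond and C5-N9 drops from a triple to a double bond. Count the ring in the product as drawn and you get five atoms, with sulfur bonded to nitrogen.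

Now put yourself in the forecaster's place, with no numbers at hand. How high should the climb be? The forecaster reasoned that the electronic barrier should be low for so reactive a dipole. It argued that the loss of translational and rotational entropy in a bimolecular step would add to that in free energy. What about the shape at the top? The forecaster expected C5-C4 to be the shorter of the two contacts. It reasoned that the large radius of sulfur would leave S2-C8 long. And where should the top sit along the path? The forecaster reasoned that a strongly exergonic step should reach an early transition state with both forming bonds still long.

Now open the calculation. You need its ground rules before any energy: barriers are counted from the separated molecules; unless something else is named they are given in free energy (harmonic, 1 atm), in the gas phase, at ωB97M-V/def2-TZVP//B3LYP-D3(BJ)/def2-SVP. What does the electronic climb consist of? The 15.1 kcal/mol of electronic energy to distort partner A, the 5.5 kcal/mol of electronic energy to distort partner B and the electronic interaction energy of -15.8 kcal/mol between them add up to the barrier of 4.8 kcal/mol in electronic energy above the separated molecules at B3LYP-D3(BJ)/def2-SVP in the gas phase. Which partner pays the bill for changing shape? The electronic distortion energy of partner B at B3LYP-D3(BJ)/def2-SVP in the gas phase, 5.5 kcal/mol, is smaller than that of partner A, 15.1 kcal/mol. And how do the frontier orbitals of the two partners pair up? The gap from the HOMO of partner A to the LUMO of partner B at B3LYP-D3(BJ)/def2-SVP, 6.5 eV, is larger than the gap from the HOMO of partner B to the LUMO of partner A at B3LYP-D3(BJ)/def2-SVP, 4.0 eV.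

Turn now to the free energy, the quantity you were asked about. The calculation arrives at a barrier in free energy (harmonic, 1 atm) above the separated molecules at ωB97M-V/def2-TZVP//B3LYP-D3(BJ)/def2-SVP in the gas phase that comes to 22.7 kcal/mol. The blind forecast of 22.0 kcal/mol for the barrier in free energy (harmonic, 1 atm) above the separated molecules at ωB97M-V/def2-TZVP//B3LYP-D3(BJ)/def2-SVP in the gas phase was 0.7 kcal/mol too low, which counts as a hit. Across the whole step, from one side of the arrow to the other, you have a -36.4 kcal/mol reaction energy in free energy (harmonic, 1 atm) between the separate, relaxed molecules of the two sides at ωB97M-V/def2-TZVP//B3LYP-D3(BJ)/def2-SVP in the gas phase.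

Next, look at the geometry of the top. The optimised structure has C5-C4 at 2.29 Å at the transition state. The forecast of 2.25 Å for C5-C4 was 0.04 Å too short, which counts as a hit. At the sulfur end, the transition state has S2-C8 at 2.73 Å. The forecast of 2.55 Å for S2-C8 was 0.18 Å too short. For scale, compare C5-C4 at 1.53 Å at the product end of the path and S2-C8 at 1.85 Å.

How far have the bonds come? You need the yardstick first: charges are IAO charges and bond orders are Wiberg bond orders in the IAO basis, at B3LYP-D3(BJ)/def2-SVP. For the new bonds, the bond order of C5-C4 at the transition state, 0.27, and that of S2-C8, 0.26, are about the same. The two bonds already present in the partners show a bond order of 2.10 for C5-N9 at the transition state and a bond order of 1.66 for C4-C8. What do the atoms at the sulfur end carry? S2 goes from a charge of -0.08 e on S2 at the reactant end of the path to a charge of 0.06 e on S2 at the transition state. Its partner atom C8 goes from a charge of -0.31 e on C8 at the reactant end of the path to a charge of -0.28 e on C8 at the transition state. Now put the bond orders on a scale from start to finish: C5-C4 has made 28% of its change in bond order, and S2-C8 has made 26% of its change in bond order. The two forming bonds have made 27% of their change in bond order on average. The blind forecast that the transition state would be early holds: this is an early transition state.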